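`CC(C)O[C:8](=[O:9])[CH:6]=[C:2]=[O:10].CO[C:1]#[CH:5]`

What changes in this ring-forming step when the isopropoxy group on C8 is replaced by a pentafluorophenyl group?

The single change sits on C8: one member carries an isopropoxy group there, and the other carries a pentafluorophenyl group. Everything else stays the same, including the partner. Let us begin with the isopropoxy member as drawn, `CC(C)O[C:8](=[O:9])[CH:6]=[C:2]=[O:10].CO[C:1]#[CH:5]>>CO[c:1]1[o:9][c:8](OC(C)C)[cH:6][c:2](=[O:10])[cH:5]1`. The pentafluorophenyl member swaps in `Fc1c(F)c(F)c([C:8]([CH:6]=[C:2]=[O:10])=[O:9])c(F)c1F` as the varied molecule, and its reaction reads `Fc1c(F)c(F)c([C:8]([CH:6]=[C:2]=[O:10])=[O:9])c(F)c1F.CO[C:1]#[CH:5]>>CO[c:1]1[o:9][c:8](-c2c(F)c(F)c(F)c(F)c2F)[cH:6][c:2](=[O:10])[cH:5]1`.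

Now go through the atoms slowly. C8 carries O9 and is joined to C6, C6 is joined to C2, and C2 carries O10. The partner, `[CH:5]#[C:1]OC`, brings the triple bond C1-C5, with a methoxy group on C1. Two bonds form: O9-C1 and C2-C5. The product of the isopropoxy member, `COc1cc(=O)cc(OC(C)C)o1`, has a six-membered ring.

Where, then, does the varied group stand? C8 gains no new bond, yet its bonds to O9 and C6 are among those that change. O9, directly beside it, gains a bond to C1. The group therefore sits on a reacting atom, one bond away from a forming bond.

That leaves two open questions. How high is the barrier for each member? And what does each transition state look like?

Barriers are counted from the separated molecules; unless something else is named they are given in electronic energy, in the gas phase, at ωB97M-V/def2-TZVP//B3LYP-D3(BJ)/def2-SVP. In the calculation, from the pentafluorophenyl member to the isopropoxy member the barrier in electronic energy above the separated molecules at ωB97M-V/def2-TZVP//B3LYP-D3(BJ)/def2-SVP in the gas phase goes up by 3.6 kcal/mol, from 7.7 kcal/mol to 11.3 kcal/mol. Turning to the method behind the geometries, the barrier in electronic energy above the separated molecules at B3LYP-D3(BJ)/def2-SVP in the gas phase for the pentafluorophenyl member, 1.2 kcal/mol, is lower than that for the isopropoxy member, 4.3 kcal/mol.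

Now for the transition states. Charges are IAO charges and bond orders are Wiberg bond orders in the IAO basis, at B3LYP-D3(BJ)/def2-SVP. O9-C1 is the new bond beside the varied group, and C2-C5 is the new bond at the other end of the ring, so compare those two within each member. Which of them has come further? C2-C5 is further along than O9-C1 at the transition state of the pentafluorophenyl member, and at the transition state of the isopropoxy member, O9-C1 is less advanced than C2-C5. As for the place on the path, the transition state is early in both members. Setting the two members side by side, the two members are about the same in the mean share of their change in bond order that the two forming bonds have made, the charge on C1, the charge on C5 and the synchronicity, all at the transition state.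

Where does each member end up? The reaction energy in electronic energy between the separate, relaxed molecules of the two sides at ωB97M-V/def2-TZVP//B3LYP-D3(BJ)/def2-SVP in the gas phase for the pentafluorophenyl member, -71.3 kcal/mol, is lower than that for the isopropoxy member, -55.7 kcal/mol.

And what about the charges on O9 and C2, the two atoms that receive new bonds from the partner? The charge on O9 at the transition state of the pentafluorophenyl member, -0.47 e, is more positive than that at the transition state of the isopropoxy member, -0.54 e, and the charge on C2 at the transition state of the pentafluorophenyl member, 0.45 e, is more positive than that at the transition state of the isopropoxy member, 0.41 e.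

Does the charge on O9 go along with the barrier in this pair?

In this pair the lower barrier in electronic energy above the separated molecules at ωB97M-V/def2-TZVP//B3LYP-D3(BJ)/def2-SVP in the gas phase goes with the less negative charge on O9 at the transition state.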